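How high is the barrier of the step `C[N:5]=[N+:7]=[N-:4].Fc1cc(F)cc(C[C:1]#[CH:9])c1>>C[n:5]1[n:7][n:4][c:1](Cc2cc(F)cc(F)c2)[cH:9]1`, and what does its transition state look like?

Seeing only these structures, the forecaster reasoned that nothing in them would catalyse the step. Keep that thought in mind while we read the drawing together.

The step drawn here, read from left to right, is a 1,3-dipolar cycloaddition of an azide to an alkyne.

Partner A is `C[N:5]=[N+:7]=[N-:4]`, which bears N4, N5 and N7, and partner B is `[CH:9]#[C:1]Cc1cc(F)cc(F)c1`, which bears C1 and C9. Follow the atoms of partner A along the chain: the methyl group is on N5, N7 stands in the middle, and N4 is the free end. In partner B, C9 is the terminal alkyne carbon with its hydrogen, and C1 carries the methylene group that leads to the difluorinated ring. Two bonds form, N5-C9 and N4-C1, and they close a five-membered ring that holds all three nitrogens and both alkyne carbons. So the methyl-bearing nitrogen meets the terminal carbon, and the free nitrogen end meets the substituted carbon.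

Now let us go back to the forecaster and follow the reasoning toward a barrier. To the forecaster, the alkyne would be unactivated because the methylene group should insulate the difluorinated ring from the triple bond. The forecaster assumed that the methyl group on N5 would hardly shift the energy of the dipole. The forecaster reasoned that two molecules becoming one would pay an entropic penalty on top of the electronic barrier. For the two new bonds, the forecaster expected N5-C9 to be the shorter of them at the transition state because it took C9 for the open and more electrophilic end of the alkyne, though that polarity is probably mistaken, as the terminal carbon of such an alkyne is usually the more nucleophilic end. N4-C1 should stay slightly longer owing to the benzyl substituent on C1. The forecaster reasoned that both partners would be bending while both bonds stayed unfinished. It concluded that the transition state would be central.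

Let us now see what the calculation says, one item at a time. One convention comes along for every energy below: here the level is ωB97M-V/def2-TZVP//B3LYP-D3(BJ)/def2-SVP in the gas phase, energies are told in free energy (low modes after Grimme, 1 atm) and a barrier is measured from the separated molecules, save where something else is named. The calculation opens with a barrier of 14.3 kcal/mol at B3LYP-D3(BJ)/def2-SVP in the gas phase, in electronic energy, above the separated molecules. The computed path has a barrier of 33.9 kcal/mol at ωB97M-V/def2-TZVP//B3LYP-D3(BJ)/def2-SVP in the gas phase, in free energy (low modes after Grimme, 1 atm), above the separated molecules. The blind forecast of 37.0 kcal/mol for the barrier in free energy (low modes after Grimme, 1 atm) above the separated molecules at ωB97M-V/def2-TZVP//B3LYP-D3(BJ)/def2-SVP in the gas phase turned out 3.1 kcal/mol too high.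

The path has a single stage. At its end stands a -57.1 kcal/mol reaction energy at ωB97M-V/def2-TZVP//B3LYP-D3(BJ)/def2-SVP in the gas phase, in free energy (low modes after Grimme, 1 atm), between the separate, relaxed molecules of the two sides.

What does it cost to bring the partners into the shape of the transition state? The electronic distortion energy of partner B at B3LYP-D3(BJ)/def2-SVP in the gas phase, 8.9 kcal/mol, is smaller than that of partner A, 18.2 kcal/mol. On the other side of the ledger stands an electronic interaction energy of -12.9 kcal/mol between the two distorted partners at the transition state at B3LYP-D3(BJ)/def2-SVP in the gas phase.

Now to the geometry of the saddle point, bond by bond. The optimised structure has N5-C9 at 2.19 Å at the transition state. The forecast of 2.18 Å for N5-C9 turned out 0.01 Å too short, which counts as a hit. The other forming bond stands with N4-C1 at 2.20 Å. The forecast of 2.27 Å for N4-C1 turned out 0.07 Å too long, which counts as a hit. For scale, the finished ring has N5-C9 at 1.36 Å at the product end of the path and N4-C1 at 1.37 Å.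

A second way of reading the same structure needs its terms: charges are IAO charges and bond orders are Wiberg bond orders in the IAO basis, at B3LYP-D3(BJ)/def2-SVP. The two nitrogen ends can be followed in charge. The reactant end of the path has N5 with a charge of -0.28 e at the reactant end of the path and N4 with a charge of -0.22 e. The transition state has N5 with a charge of -0.19 e at the transition state and N4 with a charge of -0.18 e.

The same structure carries a bond order of 0.28 for N5-C9 and a bond order of 0.28 for N4-C1. The partners' own bonds show a bond order of 1.47 for N5-N7, a bond order of 2.11 for N7-N4 and a bond order of 2.55 for C9-C1.

At the transition state, N5-C9 and N4-C1 are about equally far along. In numbers, N5-C9 stands at 22% of its change in bond order at the transition state, and N4-C1 stands at 21% of its change in bond order. The two forming bonds have made 22% of their change in bond order on average. The blind forecast that the transition state would be central does not hold: the saddle point is early.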